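`C#[C:8][O:1]C/[C:7](O)=[C:5](/C)O`

The ring of atoms in which the bonds change has four members at the saddle point, C5, C8, O1 and C7, in the step `C#[C:8][O:1]C/[C:7](O)=[C:5](/C)O>>C#[C:8][C@@:5](C)(O)[C@@:7]1(O)C[O:1]1`. A class here gathers steps in which the same bonds change; in this step a carbon-carbon bond forms, a carbon-oxygen bond forms, a carbon-oxygen bond breaks and a carbon-carbon double bond becomes a single bond; its fellow members are steps that start from one molecule, from a public data set, recomputed here. The sorting looks at the changing bonds and at which of them share an atom, at nothing beyond in the molecule; the members hold up to 10 non-hydrogen atoms.

What is the reactant? The molecule `C#[C:8][O:1]C/[C:7](O)=[C:5](/C)O` is an open chain built around the double bond C7-C5. C5 bears a methyl group and a hydroxyl group. C7 bears a hydroxyl group and a methylene group. That methylene carbon is bonded to O1, an ether oxygen, whose other bond goes to C8. C8 is the inner carbon of a terminal ethynyl group, triply bonded to an end carbon that carries one hydrogen.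

Which bonds change between these atoms? O1-C8 breaks. C5-C8 forms, a new carbon-carbon bond that joins the ethynyl group to C5. C7-O1 forms, a new bond from the same oxygen to C7. C7-C5 drops to a single bond.

What is new in the product? The molecule `C#[C:8][C@@:5](C)(O)[C@@:7]1(O)C[O:1]1` holds a three-membered ring of C7, O1 and the methylene carbon. C5 now bears the ethynyl group, a methyl group, a hydroxyl group and C7, and C7 bears a hydroxyl group beside its two ring bonds and C5.

The two barriers told here count from the minimum at the reactant end of the path; in this class one molecule passes through the saddle point; all at B3LYP-D3(BJ)/def2-SVP in the gas phase, the geometries and harmonic frequencies too. A barrier with zero-point energy is the electronic barrier plus the change in the energy that vibrations retain at absolute zero. This step has an electronic barrier of 58.6 kcal/mol; with zero-point energy it stands at 57.6 kcal/mol: a correction of -1.0 kcal/mol. Counted over 120 of the class's steps, the correction has a median of -2.5 kcal/mol; the middle four fifths reach from -3.4 kcal/mol to -1.7 kcal/mol; the step told here lies over that range. An estimate for a further step of the class: its electronic barrier with 2.5 kcal/mol taken off, give or take 0.9 kcal/mol; at least four counted steps in five bear that out. Here: 56.1 kcal/mol with the median correction, 57.6 kcal/mol by the calculation: 1.5 kcal/mol apart, outside the margin.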